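`CC(=O)[C:5](C)=[N+:3]=[N-:7].Br[C:9]#[CH:4]`

The ring of atoms in which the bonds change holds five reacting atoms at the saddle point, C5, N3, N7, C9 and C4, in the step `CC(=O)[C:5](C)=[N+:3]=[N-:7].Br[C:9]#[CH:4]>>CC(=O)[C@@:5]1(C)[N:3]=[N:7][C:9](Br)=[CH:4]1`. The step drawn here, read from left to right, is a 1,3-dipolar cycloaddition of a diazo compound to an alkyne.

The diazo compound is `CC(=O)[C:5](C)=[N+:3]=[N-:7]`. Its C5 carries a methyl group and an acetyl group and is joined to N3 by a double bond. N3 bears the formal positive charge; the terminal nitrogen N7, joined to N3 by a double bond, bears the formal negative charge. The alkyne is bromoacetylene, `Br[C:9]#[CH:4]`, with the triple bond C4-C9, bromine on C9 and hydrogen on C4.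

Two bonds form, and each joins an end of the diazo unit to an end of the alkyne. C5-C4 is the new carbon-carbon bond, and it places the diazo carbon on the alkyne carbon that bears hydrogen. N7-C9 is the new nitrogen-carbon bond, and it places the terminal nitrogen on the alkyne carbon that bears bromine. C5-N3 drops to a single bond. C4-C9 drops to a double bond. N3-N7 is drawn as a double bond on both sides of the arrow. None of the bonds of the acetyl group is among those that change. At the saddle point, the carbonyl of the acetyl group is s-trans to the reacting double bond C5-N3.

The product, `CC(=O)[C@:5]1(C)[CH:4]=[C:9](Br)[N:7]=[N:3]1`, is a neutral five-membered ring with formal charges on none of its atoms. C5 now bears the methyl group, the acetyl group, N3 and C4, four different substituents, and it is drawn with one configuration.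

Counted from the separated molecules; in this class two molecules meet at the saddle point; all at B3LYP-D3(BJ)/def2-SVP, geometries and harmonic frequencies too, as ideal gases at 298.15 K and 1 atm each. The Gibbs free energy of activation is the electronic barrier plus the changes in zero-point energy and thermal enthalpy, plus the entropy term, which is minus the temperature times the change in entropy. A correction of +12.1 kcal/mol leads from 12.7 kcal/mol in electronic energy to 24.8 kcal/mol in free energy. The entropy term alone comes to +12.1 kcal/mol: at the saddle point two molecules move as one unit, and free motion has turned into vibration. 227 reactions of the class are counted: their median correction is +12.8 kcal/mol, and four of five run from +11.6 kcal/mol to +14.4 kcal/mol; here it lies inside that range. Adding 12.8 kcal/mol to the electronic barrier of each of these reactions gave the one in free energy to within 1.6 kcal/mol in at least four cases in five: the margin to keep. This reaction's own sum, 25.5 kcal/mol, misses the computed 24.8 kcal/mol by 0.7 kcal/mol: inside the margin.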